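`C[B:8](C)[CH2:4][C:2](c1ccc(C(F)(F)F)cc1)=[O:7]`

B8-O7 forms and B8-C4 breaks in this reaction: `C[B:8](C)[CH2:4][C:2](c1ccc(C(F)(F)F)cc1)=[O:7]>>C[B:8](C)[O:7][C:2](c1ccc(C(F)(F)F)cc1)=[CH2:4]`. The step drawn here, read from left to right, is a 1,3-shift of boron from carbon to oxygen in an alpha-boryl ketone. What do you have on the left? Take the reactant, `C[B:8](C)[CH2:4][C:2](=[O:7])c1ccc(C(F)(F)F)cc1`, and start at C2, the carbonyl carbon. C2 has three partners: O7 by a double bond, the methylene carbon C4 by a single bond, and a benzene ring. That ring carries a trifluoromethyl group at the position para to C2. And where is the boron? B8 stands on C4, and besides C4 it bears two methyl groups, so all three of its bonds go to carbon. C4 bears two hydrogens, C2 and B8, while O7 is bonded to C2 alone. The chain you need to follow runs B8, C4, C2, O7, with boron at one end and oxygen at the other. What happens to the two bonds in the middle of that chain? In the same step, C4-C2 rises to a double bond and C2-O7 drops to a single bond. Now look at the right-hand side, `[CH2:4]=[C:2]([O:7][B:8](C)C)c1ccc(C(F)(F)F)cc1`. O7 bears both C2 and B8, C4 is a terminal methylene doubly bonded to C2, and the neighbours of B8 are O7 and the two methyl groups. The benzene ring and its trifluoromethyl group stay on C2.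

Barriers from the reactant at its lowest located minimum, in electronic energy, in the gas phase, on geometries optimised at B3LYP-D3(BJ)/def2-SVP. This step's barrier is 8.8 kcal/mol at B3LYP/def2-SVP and 9.7 kcal/mol at B3LYP-D3(BJ)/def2-SVP: it moves by +0.9 kcal/mol. Its class, 41 steps computed alike, has a median of +0.9 kcal/mol for that change, with eight of ten from +0.1 kcal/mol to +1.4 kcal/mol: this step lies inside that span. In eight of ten or more of these steps the class's median, added to the barrier at B3LYP/def2-SVP, gave the barrier at B3LYP-D3(BJ)/def2-SVP to within 0.8 kcal/mol: on a next step of the class computed alike allow for that much. For this step the sum is 9.7 kcal/mol and the barrier at B3LYP-D3(BJ)/def2-SVP 9.7 kcal/mol: 0.0 kcal/mol apart, within the allowance; without the median added the miss is 0.9 kcal/mol; this step is itself among the 41 steps counted.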